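Which bonds have to be made and which broken here, atom by atom? Read them off the reaction as drawn: `C[C:8]#[N+:6][CH2-:4].C[C:7]#[C:2]c1ccc(Br)cc1>>C[C:8]1=[N:6][CH2:4][C:2](c2ccc(Br)cc2)=[C:7]1C`. The step drawn here, read from left to right, is a 1,3-dipolar cycloaddition of a nitrile ylide to an alkyne. Take the ylide, `[CH2-:4][N+:6]#[C:8]C`: C8 carries a methyl group and is triply bonded to the positively charged N6, and N6 is bonded to C4, a methylene end that bears the negative charge. The alkyne, `C[C:7]#[C:2]c1ccc(Br)cc1`, has its triple bond between C7 and C2; C7 carries a methyl group, and C2 carries a phenyl ring with bromine at the para position. What has to be made? C8-C7 forms, and C4-C2 forms. And what is broken? No bond is lost outright, but C7-C2 drops to a double bond, and between C8 and N6 a double bond stands in place of the triple one. The product, `C[C:8]1=[N:6][CH2:4][C:2](c2ccc(Br)cc2)=[C:7]1C`, is a neutral five-membered ring in which C2 bears the bromophenyl ring and C4, while C7 and C8 each bear a methyl group. Both barriers are electronic energies in the gas phase, counted from the complex of the two partners, on geometries from B3LYP-D3(BJ)/def2-SVP. +0.7 kcal/mol: by so much this step's barrier moves from B3LYP-D3(BJ)/def2-SVP, 12.1 kcal/mol, to B3LYP-D3(BJ)/def2-TZVP, 12.8 kcal/mol. The class's own record, 42 steps computed alike: a median move of +0.4 kcal/mol, eight of ten from -0.2 kcal/mol to +0.6 kcal/mol: this step lies over the upper end of that span. +0.4 kcal/mol: so small is the class's median move between B3LYP-D3(BJ)/def2-SVP and B3LYP-D3(BJ)/def2-TZVP; for a next step of this class computed alike the allowance is what matters, 0.6 kcal/mol around the barrier at B3LYP-D3(BJ)/def2-SVP with the median added; eight of ten or more of the counted steps lay inside. Taken as it is, this step's barrier at B3LYP-D3(BJ)/def2-SVP misses the one at B3LYP-D3(BJ)/def2-TZVP by 0.7 kcal/mol; the sum with the median, 12.5 kcal/mol, is 0.3 kcal/mol off, within the allowance; the allowance is the greater distance from the median to an end of the span, so a step past the end nearer the median may still lie within it. This step belongs to the 42 steps counted.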